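Which bonds have to be made and broken in `[cH:4]1[cH:8][n:7][n:2][cH:3][n:1]1.C/[CH:5]=[CH:9]/Sc1ccccc1>>C[C@H:5]1[C@@H:8]2[CH:4]=[N:1][C@@H:3]([N:2]=[N:7]2)[C@@H:9]1Sc1ccccc1`? As drawn, from left to right, this step is a Diels-Alder reaction of an azine with an alkene. You make C8-C5 and C3-C9, and both are new on the product side. And what is broken? As drawn, no two bonded atoms part company: the remaining change lies in bonds that stay between the same atoms. Take the two molecules on the left. The azine `[cH:4]1[cH:8][n:7][n:2][cH:3][n:1]1` is a six-membered ring of three carbons and three nitrogens. Walk round it and you meet C4, C8, N7, N2, C3 and N1, with a hydrogen on each of the three carbons. Where are the reacting carbons? C8 and C3 stand opposite each other across the ring: C8 lies between C4 and N7, and C3 lies between N2 and N1. The alkene `C/[CH:5]=[CH:9]/Sc1ccccc1` has its double bond between C5 and C9, drawn trans. What sits there? C5 bears a methyl group and a hydrogen, and C9 bears a hydrogen and a sulfur that carries a phenyl ring. Now look at the right-hand side. The product `C[C@@H:5]1[C@@H:9](Sc2ccccc2)[C@H:3]2[N:1]=[CH:4][C@@H:8]1[N:7]=[N:2]2` is a bridged bicycle with C8 and C3 as its bridgeheads. Three bridges of two atoms each join them: C4 and N1, N7 and N2, C5 and C9. C5-C9 drops to a single bond. N7-N2 rises to a double bond, and C4-N1 rises to a double bond. C8-N7, N2-C3, C4-C8 and C3-N1 each drop to a single bond. In the product, the methyl-bearing C5 is bonded to C8, and the sulfur-bearing C9 is bonded to C3. The geometries come from B3LYP-D3(BJ)/def2-SVP and stay the same at both levels; the energies are electronic, in the gas phase; by reaction energy is meant the difference between the separate, relaxed molecules of the two sides. From B3LYP/def2-SVP to B3LYP-D3(BJ)/def2-SVP this step's reaction energy goes from -1.5 kcal/mol to -14.2 kcal/mol; the shift is -12.7 kcal/mol. In this class, with 586 steps counted, the shift has its median at -10.4 kcal/mol; -12.3 kcal/mol to -8.6 kcal/mol holds eight of ten; this step is among those counted and lies under that span. For a further step in this class, take 10.4 kcal/mol off the value at B3LYP/def2-SVP, and the result estimates its reaction energy at B3LYP-D3(BJ)/def2-SVP; the margin is 1.9 kcal/mol, that span's farthest reach from its median; the margin is on the shift between the two levels alone, not on how accurate either level is. Worked on this step, -1.5 kcal/mol less 10.4 kcal/mol makes -11.9 kcal/mol; the value computed at B3LYP-D3(BJ)/def2-SVP is -14.2 kcal/mol, a gap of 2.3 kcal/mol, outside the margin.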